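`c1c(cccc1)-c1cc[n:4][n:3]1[CH:9]1[CH2:6][CH2:2][N:7]([CH2:1]c2ccccc2)[CH2:5][CH2:8]1`

Every bond stays where it is across this step, and the benzyl group on N7 and the phenyl-carrying pyrazole on C9 sit on the same atoms at both ends. The molecule is a piperidine with those two groups at opposite corners of the ring: `c1c(cccc1)-c1cc[n:4][n:3]1[CH:9]1[CH2:6][CH2:2][N:7]([CH2:1]c2ccccc2)[CH2:5][CH2:8]1`. The part to watch is the ring itself, C2-C6-C9-C8-C5-N7, with N7 facing C9 across it. No bond forms or breaks: this is a piperidine ring leaving its chair. Here is where the figures further down come from. The source of coordinates and energies is OrbMol v2, a neural network potential. The pyrazole joins the ring by N3, whose neighbours in that ring are N4 and the carbon holding the phenyl. In the chair, N3 on C9 is axial and C1 on N7 is equatorial. Whether this chair is the lower of the two was not computed.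

The forecaster took the ordinary path of a saturated ring amine as the baseline and judged that swapping one ring carbon for N7 changed it little, with the shorter bonds and the missing axial hydrogen softening the torsional cost a touch. The start drew the attention: the forecaster saw the axial pyrazole pressing on the axial hydrogens two atoms away from C9, and saw the phenyl beside N3 making this worse, for the pyrazole could not spin freely with the phenyl on one flank and the lone pair of N4 on the other. That pressure, the forecaster reasoned, raised the starting minimum, and leaving a raised minimum had to cost less than usual. The twist-boat let C9 swing its group toward a roomier direction, so the forecaster placed the end below the value for the parent ring. The top of the climb got only part of that relief, as flattening around C9 eased the contacts while adding eclipsing, and the forecaster therefore trimmed the barrier by a smaller margin. The benzyl group on N7 was judged a remote spectator, with N7 adjusting by a small change in its pyramid.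

Now for the calculation itself. The potential aims to copy ωB97M-V in def2-TZVPD. Follow C9 and N7 on the drawing as you read the next lines. The two minima are a chair and a twist-boat. The total pucker of the ring is 0.56 Å in the chair, 0.59 Å at the top of the barrier and 0.77 Å in the twist-boat. The group joined through C9-N3 turns as well. Barriers count from the starting minimum, as gas-phase electronic energy. The ring makes a climb of 10.3 kcal/mol to the saddle point. One starting conformer stands behind the barrier. On the barrier the forecaster named 9.5 kcal/mol, which is 0.8 kcal/mol too low. Counted from the start, the final form is 5.0 kcal/mol higher. The twist-boat faces 5.3 kcal/mol for the reverse step. For the end minus the start the guess was 4.0 kcal/mol, 1.0 kcal/mol too low. One limit belongs in any design note on this scaffold. Other ways out of this chair, and the other chair, were not computed.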